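`CO[C:8]1=[C:5](Cl)[C:4](=[O:7])[C:9](=[O:6])[O:10]1`

This case starts from a small ring with several functional groups packed onto it. The reactant is a five-membered ring of four carbons and one oxygen. C8 carries a methoxy group, is bonded to the ring oxygen O10, and is joined by a double bond to C5, which bears the chlorine. C5 is attached to C4, the carbon of a ketone carbonyl with O7. C4 is bonded in turn to C9, whose carbonyl oxygen is O6, and C9 closes the ring through O10. Two carbonyl carbons thus sit side by side, and the ring oxygen links one of them to the carbon that bears the methoxy group.

The transformation under discussion is written `CO[C:8]1=[C:5](Cl)[C:4](=[O:7])[C:9](=[O:6])[O:10]1>>CO[C:8]([C:5](Cl)=[C:4]=[O:7])=[O:10].[C-:9]#[O+:6]`. The step drawn here, read from left to right, is a loss of carbon monoxide from a furan-2,3-dione to an alpha-oxoketene.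

Reading the two sides against each other, two bonds break, O10-C9 and C9-C4, and C9 departs with O6 as carbon monoxide, with C9-O6 rising to a triple bond. O10-C8 rises to a double bond, so O10 ends as the carbonyl oxygen of a methyl ester on C8. C5-C8 drops to a single bond and C4-C5 rises to a double bond, which leaves C5, still bearing its chlorine, joined to the ketene carbon C4.

A reader working from the structures alone would start from the two bonds to C9. The forecaster reasoned that C9-C4 should be the weak link of the pair as the bond between two carbonyl carbons. It expected O10-C9 to be strengthened by donation from O10 and from the methoxy group on C8. The forecaster concluded that C9-C4 should lengthen first and that O10-C9 would give way only once C9 looked like a departing carbonyl fragment. The forecaster pictured two recognizable stages along the path, with the C9-C4 cleavage essentially complete before O10-C9 snapped. The forecaster judged that the transition state should sit late because a ring would open and a strong acyl carbon-oxygen bond would have to break. It expected only a small electronic gain from carbon monoxide and the ketene. It also expected neither the methoxy group nor the chlorine to lower the cost greatly, and it judged the barrier accordingly.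

The calculation allows the reaction to be followed from the reactant end. The level is B3LYP-D3(BJ)/def2-SVP in the gas phase and the energies are given in electronic energy, unless something else is named; a barrier is counted from the minimum at the reactant end of the path. By bond order is meant the Wiberg bond order in the IAO basis. Attention belongs on the two bonds that hold C9 in the ring: at 3% of the stretch of the path in which the bonds change the electronic energy at B3LYP-D3(BJ)/def2-SVP in the gas phase is 4.3 kcal/mol above the minimum at the reactant end of the path, with O10-C9 at 1.54 Å (bond order 0.77), C9-C4 at 1.58 Å (0.85).

Where does the transition state lie? The transition state lies at 51% of the stretch of the path in which the bonds change. What do the two bonds to C9 look like at that saddle point? At 51% of the stretch of the path in which the bonds change the electronic energy at B3LYP-D3(BJ)/def2-SVP in the gas phase is 20.2 kcal/mol above the minimum at the reactant end of the path, with O10-C9 at 2.15 Å (bond order 0.19), C9-C4 at 2.03 Å (0.38). The climb to the saddle point comes out as a 20.2 kcal/mol barrier in electronic energy above the minimum at the reactant end of the path at B3LYP-D3(BJ)/def2-SVP in the gas phase. Beside it stands a 19.5 kcal/mol barrier in electronic energy above the minimum at the reactant end of the path at ωB97M-V/def2-TZVP//B3LYP-D3(BJ)/def2-SVP in the gas phase. On the height of the barrier, the blind forecast of 34.0 kcal/mol for the barrier in electronic energy above the minimum at the reactant end of the path at B3LYP-D3(BJ)/def2-SVP in the gas phase was 13.8 kcal/mol too high.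

Do the two bonds change together, or one after the other? A useful measure is the place on the path at which each passes the midpoint of its change. O10-C9 reaches half of its change at 20% of the stretch of the path in which the bonds change, and C9-C4 reaches half of its change at 47% of that stretch. O10-C9 is further along than C9-C4 at the transition state. The sequence of the two bonds settles a further point: the blind forecast that C9-C4 would change before O10-C9 along the path does not hold: along the path O10-C9 changes before C9-C4. The forecast that the transition state would be late holds: judged by how far the bond changes have come, the transition state is late.

Beyond the saddle point, the same two bonds are the ones to read: at 75% of the stretch of the path in which the bonds change the electronic energy at B3LYP-D3(BJ)/def2-SVP in the gas phase is 18.2 kcal/mol above the minimum at the reactant end of the path, with O10-C9 at 2.36 Å (bond order 0.10), C9-C4 at 2.38 Å (0.14). The point at 75% of that stretch is not the path's end: its energy stands 7.6 kcal/mol above the minimum at the product end of the path. The step carries a 10.6 kcal/mol reaction energy in electronic energy between the minima at the two ends of the path at B3LYP-D3(BJ)/def2-SVP in the gas phase. How many stages does the path have? The blind forecast that the path would run in two stages does not hold: the path has a single stage.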